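`N#CC[N:2]=[N+:5]=[N-:3].C[C:7]#[CH:4]`

What has to be made here, and what has to give way? Two bonds form: N2-C4 and N3-C7. The azide `N#CC[N:2]=[N+:5]=[N-:3]` offers its two outer nitrogens, N2, which carries the cyanomethyl group, and N3 at the free end, with N5 between them. The alkyne `C[C:7]#[CH:4]` offers C4, which bears a hydrogen, and C7, which bears the methyl group. The whole change is `N#CC[N:2]=[N+:5]=[N-:3].C[C:7]#[CH:4]>>C[c:7]1[n:3][n:5][n:2](CC#N)[cH:4]1`, and the product `Cc1cn(CC#N)nn1` holds a ring of five atoms: three nitrogens and two carbons.

The drawing leaves several things open. How high is the barrier? Where along the path does the transition state lie? Do N2-C4 and N3-C7 change together or one after the other? Is there any stop on the way?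

A sceptic first wants the conventions fixed. For the energies, barriers are counted from the complex of the two partners; unless something else is named they are given in electronic energy, in the gas phase, at B3LYP-D3(BJ)/def2-SVP. For the bonding, bond orders are Wiberg bond orders in the IAO basis.

Now to the path itself, from the reactant end. The thing to look at on the climb is the pair of gaps between nitrogen and carbon, and what bonding already spans them: at 26% of the stretch of the path in which the bonds change the electronic energy at B3LYP-D3(BJ)/def2-SVP in the gas phase is 20.5 kcal/mol above the complex of the two partners, with N2-C4 at 2.25 Å (bond order 0.23), N3-C7 at 2.22 Å (0.25).

Is that already the top? In the calculation, the transition state comes at 29% of the stretch of the path in which the bonds change. By a second criterion, judged by how far the bond changes have come, the transition state is early.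

How high is that top? The path's own level yields a barrier of 20.7 kcal/mol in electronic energy above the complex of the two partners at B3LYP-D3(BJ)/def2-SVP in the gas phase. A single number from a single method deserves a check, and on the same geometries the second level gives a barrier of 24.7 kcal/mol in electronic energy above the complex of the two partners at ωB97M-V/def2-TZVP//B3LYP-D3(BJ)/def2-SVP in the gas phase.

Next, the question of order. Which of the two new bonds has come further at the saddle point? The computed bond orders say that N3-C7 and N2-C4 are about equally far along at the transition state. What about beyond the saddle point? There N2-C4 is half changed at 55% of the stretch of the path in which the bonds change, and N3-C7 is half changed at 54% of that stretch.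

Does the path pause anywhere between the two ends? As to its shape, the path runs in one stage.

What remains is the product end. Here the things to check are the two ring bonds, their lengths and bond orders, and where the energy stands relative to the starting complex: at 97% of the stretch of the path in which the bonds change the electronic energy at B3LYP-D3(BJ)/def2-SVP in the gas phase is 51.7 kcal/mol below the complex of the two partners, with N2-C4 at 1.47 Å (bond order 1.15), N3-C7 at 1.40 Å (1.24).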